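Student: How do the azide and the cyclopropene come together, and where on the way does the energy reach its top?

Let us start at the reactant end, with both molecules still whole as drawn. One of them is `CC[N:5]=[N+:6]=[N-:3]`, an ethyl group on a chain of three nitrogen atoms. N5 carries the ethyl group, N6 sits in the middle with a formal positive charge, and N3 is the terminal atom with a formal negative charge. The other molecule is `C[C:8]1=[CH:9]C1`, a ring of three carbon atoms. Its double bond joins C8, which bears a methyl group, to C9, which bears a hydrogen atom.

Now look at the product, `CC[N:5]1[N:6]=[N:3][C@@H:9]2C[C@:8]12C`. N5 is bonded to C8 there, and N3 is bonded to C9. Two bonds form: N5-C8 forms, and N3-C9 forms. C8-C9 drops to a single bond, and it now belongs to both rings of the product. N5-N6 drops to a single bond as well. The three nitrogen atoms and the two carbon atoms make up the new ring, fused to the small carbon ring that was there from the start. The formal charges of the azide are gone in the drawn product.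

That leaves several things open. Where does the transition state lie along the path? How high is it? Do the bonds change in one go or in separate phases? How do the two new bonds compare at the top?

Two conventions are needed for walking along the path. On energies, barriers are counted from the complex of the two partners; unless something else is named they are given in electronic energy, in the gas phase, at B3LYP-D3(BJ)/def2-SVP. On bonding, the bond orders are of Wiberg's kind, in the IAO basis.

At our first stop, keep your eye on the two gaps between nitrogen and carbon: 25% into the stretch of the path in which the bonds change, the electronic energy at B3LYP-D3(BJ)/def2-SVP in the gas phase stands at 13.5 kcal/mol above the complex of the two partners; N5-C8 is 2.31 Å long (bond order 0.19), N3-C9 is 2.31 Å long (0.21).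

The next thing to ask about is the top of the path. As for its place, the transition state comes at 31% of the stretch of the path in which the bonds change. Judged by how far the bond changes have come, the transition state is early. The reacting atoms form a ring of five atoms there. For the two new bonds, at the transition state, N3-C9 and N5-C8 are about equally far along.

How high is that top? The path itself has a barrier in electronic energy above the complex of the two partners at B3LYP-D3(BJ)/def2-SVP in the gas phase that comes to 13.9 kcal/mol. A second treatment on the same geometries yields a barrier in electronic energy above the complex of the two partners at ωB97M-V/def2-TZVP//B3LYP-D3(BJ)/def2-SVP in the gas phase that comes to 18.2 kcal/mol.

What about the course of the whole change? According to the computed bond orders, along the path the bonds change in one stage.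

Finally we go to the product end, where the same two contacts and the energy are again the things to read: 97% into the stretch of the path in which the bonds change, the electronic energy at B3LYP-D3(BJ)/def2-SVP in the gas phase stands at 39.0 kcal/mol below the complex of the two partners; N5-C8 is 1.56 Å long (bond order 0.92), N3-C9 is 1.52 Å long (0.99).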